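Let's begin with what sits around the reacting atoms in `C[BH-:7](C)[O+:6]=[CH2:8]>>C[B:7](C)[O:6][CH3:8]`. What is on boron? B7 carries two methyl groups, the hydrogen H7 and the oxygen O6, four neighbours in all, and the drawing gives it a formal negative charge. What is on the oxygen? O6 has B7 on one side and C8 on the other, and it bears a formal positive charge. C8 is a methylene end: it has two hydrogens and is joined to O6 by a double bond. The plus on O6 and the minus on B7 cancel, so the molecule as a whole is neutral. As drawn, from left to right, this step is a hydride shift from boron to carbon in the Lewis adduct of a borane and a carbonyl compound.

Now read the bonds off the two drawings. Where does H7 start, and where does it end? You find it on B7 on the left, and you can trace the chain H7, B7, O6, C8, which puts two atoms between H7 and the carbon that receives it. B7-H7 breaks, and H7-C8 is the new bond. C8-O6 drops to a single bond. And B7-O6? You see it drawn as a single bond on both sides of the arrow, so the drawing gives it no change. What stays untouched? The two methyl groups remain on B7, and neither drawing contains a ring.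

What is new in `[CH3:8][O:6][B:7](C)C`? Boron now bears a methoxy group: C8 has three hydrogens, the former H7 among them. B7 has three neighbours, O6 has two, and neither atom carries a formal charge.

Gas phase, electronic energies, barriers from the reactant at its lowest located minimum; the geometries come from B3LYP-D3(BJ)/def2-SVP. 12.0 kcal/mol at B3LYP/def2-SVP, 11.2 kcal/mol at B3LYP-D3(BJ)/def2-SVP: this step's barrier moves by -0.8 kcal/mol between the two. Eight of ten of the 151 steps of its class computed alike show a move between -1.8 kcal/mol and -0.5 kcal/mol, with a median of -1.0 kcal/mol: this step lies inside that span. For a next step of this class computed alike: add the class's median to the barrier at B3LYP/def2-SVP and allow for 0.8 kcal/mol: in eight of ten or more of these steps the sum lay that near the barrier at B3LYP-D3(BJ)/def2-SVP. For this step too the sum came within the allowance: 11.0 kcal/mol, 0.2 kcal/mol from its barrier at B3LYP-D3(BJ)/def2-SVP; taken as it is, the barrier at B3LYP/def2-SVP misses that at B3LYP-D3(BJ)/def2-SVP by 0.8 kcal/mol; this step is itself among the 151 steps counted.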